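For the step `C1(C[C@@H]2[CH:6]N(C2=O)C(N2CCN(C(c3c(onc3-c3ccccc3)C)=O)CC2)=O)CCNCC1.[CH:4](C#N)=[CH2:3]>>N1CCC(CC1)C[C@H]1C(=O)N([C@@H:6]1[CH2:3][CH:4]C#N)C(N1CCN(CC1)C(=O)c1c(noc1C)-c1ccccc1)=O`, what must change in the bonds, how long is the forming bond at the saddle point, and how large is the barrier?

In the substrate, C6 is a radical carbon with one hydrogen in a four-membered ring. It is bonded to the ring nitrogen and to the ring carbon that carries the piperidinylmethyl arm. The ring nitrogen also bears a urea carbonyl and the lactam carbonyl. In the acrylonitrile, C3 is the unsubstituted methylene end and C4 carries the cyano group. One bond forms, C6-C3, and C3-C4 falls to a single bond. The step is an addition of a carbon radical to an alkene that carries an acceptor group.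

The forecaster reasoned that trading a pi bond for a sigma bond should be clearly exothermic, so the transition state should come early. It reasoned that the ring nitrogen would make C6 a nucleophilic radical well matched to this alkene. It also expected the two carbonyls to share the nitrogen lone pair and weaken that push. The forecaster thought the small ring would keep C6 somewhat pyramidal and more reactive. Attack should occur opposite the side chain. The forecaster assumed that the partners would bind to each other through dispersion and dipolar contacts, and it reasoned that partial loss of this binding would raise the barrier. An early transition state should leave the forming bond long.

The computed saddle point shows C6-C3 measuring 2.31 Å at the transition state, and the product has C6-C3 of length 1.53 Å at the product end. The blind guess of 2.30 Å for C6-C3 in the transition structure came out 0.01 Å too short. The alkene bond spans a C3-C4 distance of 1.33 Å at the start of the path, a C3-C4 distance of 1.36 Å in the transition structure and a C3-C4 distance of 1.49 Å at the path's product end.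

Now the energy: the measure is gas-phase electronic energy, from the partners' complex. Both energies and geometries come from a neural network potential, OrbMol v2. This step has a barrier that comes to 4.7 kcal/mol. The blind guess of 7.0 kcal/mol for the barrier turned out 2.3 kcal/mol too high. The calculation closes the step with a reaction energy that comes to -28.8 kcal/mol between the path's two minima. A single arrangement and conformer of the partners was followed, and a lower one is not ruled out. The potential was trained to match ωB97M-V in def2-TZVPD.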